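Groups at the reacting atoms, read straight off the drawing: `Cl[C:1]#[N+:3][O-:7].O=C1C=C(F)C(=O)[CH:4]=[CH:9]1>>O=C1C=C(F)C(=O)[C@@H:4]2[C:1](Cl)=[N:3][O:7][C@H:9]12`. As drawn, from left to right, this step is a 1,3-dipolar cycloaddition of a nitrile oxide to an alkene.

The nitrile oxide is `[O-:7][N+:3]#[C:1]Cl`. Chlorine sits on C1, a triple bond is drawn from C1 to N3, N3 carries a formal plus charge and O7 a formal minus charge. C1 has chlorine and N3 as its only neighbours, and O7 is bonded to N3 alone.

The alkene is `O=C1[CH:9]=[CH:4]C(=O)C(F)=C1`, a benzoquinone carrying one fluorine: a six-membered ring with two carbonyl groups across from each other and two ring double bonds. The double bond that reacts is C4-C9. C4 and C9 each carry one hydrogen, and each is bonded to a carbonyl carbon. The other ring double bond carries the fluorine on one carbon and a hydrogen on the other. The fluorine-bearing carbon is bonded to the carbonyl carbon next to C4, so it stands two ring bonds from C4 and three from C9.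

Two bonds form: C1-C4 and O7-C9. C4-C9 drops to a single bond. C1-N3, drawn triple in the nitrile oxide, is a double bond in the product.

The product is `O=C1C(F)=CC(=O)[C@H:9]2[O:7][N:3]=[C:1](Cl)[C@@H:4]12`, with no formal charges. What is new in it is a ring of five atoms, fused to the six-membered ring along C4-C9. C4 now bears C1, C9 now bears O7, each has kept its hydrogen, and chlorine remains on C1. C4 and C9 are drawn as stereocentres.

On geometries from B3LYP-D3(BJ)/def2-SVP throughout: electronic energies in the gas phase, with barriers from the complex of the two partners. The two molecules first bind to a complex that lies 7.5 kcal/mol below them at B3LYP-D3(BJ)/def2-SVP; from the separated molecules the saddle point stands at 1.4 kcal/mol: the barriers here count from the complex, where the climb starts. Keep basis-set superposition in mind: with a double-zeta basis, partners that sit close use each other's basis functions, so the complex and the saddle point both come out a few kcal/mol too low relative to the separated molecules. This step's barrier is 8.9 kcal/mol at B3LYP-D3(BJ)/def2-SVP and 11.9 kcal/mol at ωB97M-V/def2-TZVP: it moves by +3.0 kcal/mol. Its class, 1,474 steps computed alike, has a median of +2.7 kcal/mol for that change, with eight of ten from +1.7 kcal/mol to +3.5 kcal/mol: this step lies inside that span. The barrier at B3LYP-D3(BJ)/def2-SVP with the class's median added came within 1.0 kcal/mol of the barrier at ωB97M-V/def2-TZVP in eight of ten or more of these steps: allow for as much on a next step of the class. For this step too the sum came within the allowance: 11.6 kcal/mol, 0.3 kcal/mol from its barrier at ωB97M-V/def2-TZVP; with nothing added the two barriers lie 3.0 kcal/mol apart; this step is itself among the 1,474 steps counted.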